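How high is the barrier when a ruthenium hydride meets a ketone carrying a sulfone group? The step is drawn here: `O=S(=O)(C[C:5](c1ccsc1)=[O:4])c1ccccc1.[RuH2:6]<-1<-2(<-[C-]#[O+])<-[P](C)(C)CC[NH:1]2CC[P]1(C)C>>O=S(=O)(C[C@H:5](c1ccsc1)[O-:4])c1ccccc1.[RuH+:6]<-1<-2(<-[C-]#[O+])<-[NH:1](CC[P]1(C)C)CC[P]2(C)C`. Behind the geometries and energies stands OrbMol v2, a neural network potential. An arrow in the drawing is a bond whose two electrons come from the ligand. At the start Ru6 carries carbon monoxide and an amine pincer with two dimethylphosphino arms. An ethylene link joins each phosphorus arm to the amine nitrogen N1, which carries H1. Ru6 bears H6 and a further hydrogen, and that further hydrogen remains on the metal in the end form. The partner is a ketone with its oxygen O4 on the carbonyl carbon C5. C5 bears a thiophene ring and a methylene group that ends in a phenyl sulfone. By the drawing, C5-H6 forms, and Ru6-H6 breaks. The change drawn is a hydride transfer from ruthenium to a carbonyl carbon, which gives an ion pair. In the end form of the drawing, O4 carries a negative charge, Ru6 carries a positive charge, and C5 is a stereocentre bearing the former H6 and O4.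

The drawing leaves several questions open. How do the partners lie before the hydride moves? How far has H6 travelled at the top of the barrier, and what is O4 doing meanwhile? Does H6 part from Ru6 completely, and what becomes of H1?

The shape can now be followed point by point. At the start the two molecules make up one complex. No bond lengths are given for the start and the end, as too few were checked. At the transition state C5-H6 reads 1.62 Å, and Ru6-H6 is 1.77 Å at the saddle point. O4···H1 is 1.74 Å at the saddle point, and at the saddle point N1-H1 stands at 1.03 Å. O4-C5 is 1.25 Å at the transition state, and the angle Ru6-H6-C5 is 149° in the transition state. At the saddle point the angle N1-H1-O4 comes to 165°, and at the transition state Ru6-N1 is 2.18 Å. The drawing leaves it out, but at the end H6 is still held by Ru6 as well. H1 stays on N1, and at the end it holds O4 in an ion pair, and its own move was not followed.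

The energies complete the picture. OrbMol v2 was fitted to ωB97M-V/def2-TZVPD; a small network taught at this level on like steps corrected the electronic energies. Zero-point energy is left out of the electronic energies, and a hydrogen moves in this step. Barriers are counted from the starting form, as gas-phase electronic energy. The hydride crosses a 6.1 kcal/mol barrier. The barrier counts from a single arrangement and conformer of the partners, and a lower one is not ruled out. How far does the final form lie from the start? Counted from the start, the final form is 2.4 kcal/mol higher. From that final form, the hydride faces a return barrier of 3.7 kcal/mol. The remaining steps of the cycle were left out.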